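`c1csc(/[CH:5]=[CH:9]/[CH:1]=[CH2:4])c1.C=CC(=O)[CH:3]=[CH2:7]`

What does a 2-thienyl group on C5, in place of an ethyl group, do to the barrier of the ring closure between a diene and `C=CC(=O)C=C`?

The 2-thienyl member, drawn as `c1csc(/[CH:5]=[CH:9]/[CH:1]=[CH2:4])c1.C=CC(=O)[CH:3]=[CH2:7]>>C=CC(=O)[C@@H:3]1[C@@H:5](c2cccs2)[CH:9]=[CH:1][CH2:4][CH2:7]1`, starts from the diene `c1csc(/[CH:5]=[CH:9]/[CH:1]=[CH2:4])c1`; the ethyl member starts from the diene `CC/[CH:5]=[CH:9]/[CH:1]=[CH2:4]` and the same ketone. Each diene has an unsubstituted methylene end at C4 and carries its varied group on C5, at the opposite end of the chain. In the ketone, C3 carries the carbonyl group and C7 is the methylene end of the same vinyl group. Two bonds form, C4-C7 and C5-C3, so a ring of six atoms closes. C1-C9 rises to a double bond, while C4-C1, C9-C5 and C7-C3 each drop to a single bond. The change sits directly on an atom that gains a bond. Throughout, bond orders are Wiberg bond orders in the IAO basis and charges are IAO charges, at B3LYP-D3(BJ)/def2-SVP.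

The forecaster reasoned that C5-C3 would trail C4-C7 and that C5 would carry developing positive and radical character. The forecaster thought an ethyl group would help C5 only weakly. It reasoned that a 2-thienyl ring would conjugate with the diene and would spread the charge and spin at C5. It expected the flat ring to take up less room at the forming bond than the ethyl group. It assumed that some conjugation between ring and diene would be lost on the way, and that this would cancel part of the electronic gain. It concluded that the 2-thienyl member would have the lower barrier, and it put a figure on the gap.

Unless something else is named, barriers are counted from the separated molecules and given in electronic energy, in the gas phase, at ωB97M-V/def2-TZVP//B3LYP-D3(BJ)/def2-SVP. The blind forecast that the 2-thienyl member would have the lower barrier holds: the barrier in electronic energy above the separated molecules at ωB97M-V/def2-TZVP//B3LYP-D3(BJ)/def2-SVP in the gas phase for the ethyl member, 14.7 kcal/mol, is higher than that for the 2-thienyl member, 13.1 kcal/mol. On the size of the gap, the blind forecast of 1.5 kcal/mol for the gap by which the 2-thienyl member would lie below the other, both barriers taken in electronic energy above the separated molecules at ωB97M-V/def2-TZVP//B3LYP-D3(BJ)/def2-SVP in the gas phase, came out 0.1 kcal/mol too small, which counts as a hit. Computed as the effect of the change on C5, the barrier in electronic energy above the separated molecules at ωB97M-V/def2-TZVP//B3LYP-D3(BJ)/def2-SVP in the gas phase of the 2-thienyl member lies 1.6 kcal/mol below that of the ethyl member.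

The varied group stands on C5. The bond to look at now is C5-C3, beside its partner C4-C7. At the transition state of the 2-thienyl member, C4-C7 is further along than C5-C3, and at the transition state of the ethyl member, C4-C7 is further along than C5-C3. How far has each forming bond come in the two members, and what charges sit on the other reacting atoms? The two members are about the same in the share of its change in bond order that C4-C7 has made, the share of its change in bond order that C5-C3 has made, the charge on C4, the charge on C7 and the charge on C3, all at the transition state. At C5, the charge on C5 at the transition state of the 2-thienyl member, -0.11 e, is more negative than that at the transition state of the ethyl member, -0.08 e. As for the place on the path, the transition state is early in both members. At the end of the step, the reaction energy in electronic energy between the separate, relaxed molecules of the two sides at ωB97M-V/def2-TZVP//B3LYP-D3(BJ)/def2-SVP in the gas phase for the 2-thienyl member, -43.6 kcal/mol, is higher than that for the ethyl member, -45.3 kcal/mol. The calculation adds a second comparison of barriers, in which the barrier in electronic energy above the separated molecules at B3LYP-D3(BJ)/def2-SVP in the gas phase for the ethyl member, 7.4 kcal/mol, is higher than that for the 2-thienyl member, 5.1 kcal/mol.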